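Start with what the forecaster could see: the structures, the bonds that change, the level, the medium and what was asked. It saw no number of the calculation. You get the same view of the reaction as drawn: `[CH3:4][OH:9].CCC[CH:3]=[O:6]>>[CH2:4]=[O:9].CCC[CH2:3][OH:6]`.

As drawn, from left to right, this step is an uncatalysed transfer of two hydrogens from an alcohol to a carbonyl group.

Partner A is `[CH3:4][OH:9]`, which bears O9, C4, H4 and H9, and partner B is `CCC[CH:3]=[O:6]`, which bears C3 and O6.

What can you read off the structures? In partner A, C4 holds H4 and O9, and O9 holds H9. In partner B, C3 is double-bonded to O6 and carries a propyl chain. Across the arrow, H4 moves from C4 to C3, and H9 moves from O9 to O6. H4-C3 and H9-O6 form, while H4-C4 and O9-H9 break. C4-O9 rises to a double bond, and C3-O6 drops to a single bond.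

What did the forecaster make of this? The forecaster judged this a demanding step, with no metal and no acid present to polarise the carbonyl group or deprotonate the alcohol. It reasoned that H4 would have to leave a carbon with no stabilising substituent. It expected the propyl chain on C3, a weak donor, to make the carbonyl group slightly more reluctant to accept H4. From these demands the forecaster inferred a figure for the barrier.

The forecaster pictured H4 roughly midway between C4 and C3. It thought H4 would sit a little closer to C4, because the step should be somewhat uphill (a mistaken inference, since by Hammond's postulate an uphill step would shift H4 towards C3). The forecaster guessed a length for H4-C3 from that picture. The forecaster expected H9 to sit about equidistant between O9 and O6, and it guessed a length for H9-O6 as well. The forecaster concluded that the transition state would be central, since both forming bonds should have come about equally far and the two ends should be close in energy.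

Turn now to the calculation, and keep one convention in mind: what follows is electronic energy at ωB97M-V/def2-TZVP on geometries from B3LYP-D3(BJ)/def2-SVP in the gas phase wherever nothing else is named, with each barrier counted from the complex of the two partners. How high is the climb? With the saddle point and the minima on both sides kept as optimised at B3LYP-D3(BJ)/def2-SVP, the barrier in electronic energy above the complex of the two partners in the gas phase comes to 33.1 kcal/mol at B3LYP-D3(BJ)/def2-SVP, 37.5 kcal/mol at M06-2X/6-31G(d), 30.4 kcal/mol at PBE0-D3(BJ)/def2-TZVP, 35.7 kcal/mol at ωB97X-D/def2-SVP and 37.5 kcal/mol at ωB97M-V/def2-TZVP. The blind forecast of 38.0 kcal/mol for the barrier in electronic energy above the complex of the two partners at ωB97M-V/def2-TZVP//B3LYP-D3(BJ)/def2-SVP in the gas phase came out 0.5 kcal/mol too high, which counts as a hit.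

What happens along the path? Along the path the bonds change in one stage.

Now follow the hydrogens, and take H4, which begins on C4 with an H4-C4 distance of 1.11 Å at the reactant end of the path. The optimised structure then holds it between the two carbons, with an H4-C4 distance of 1.34 Å at the transition state and an H4-C3 distance of 1.35 Å. The forecast of 1.40 Å for H4-C3 came out 0.05 Å too long, which counts as a hit. H4 finishes on C3, with an H4-C3 distance of 1.11 Å at the product end of the path.

H9 begins on O9 with an O9-H9 distance of 0.97 Å at the reactant end of the path. Between the two oxygens you then find an O9-H9 distance of 1.22 Å at the transition state and an H9-O6 distance of 1.16 Å. On the oxygen side, the forecast of 1.20 Å for H9-O6 came out 0.04 Å too long, which counts as a hit. H9 finishes on O6, with an H9-O6 distance of 0.97 Å at the product end of the path.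

What does reaching this geometry cost each partner? The electronic distortion energy of partner B at B3LYP-D3(BJ)/def2-SVP in the gas phase, 16.8 kcal/mol, is smaller than that of partner A, 51.4 kcal/mol. Against that cost stands an electronic interaction energy of -45.2 kcal/mol between the two distorted partners at the transition state at B3LYP-D3(BJ)/def2-SVP in the gas phase.

Which pair of frontier orbitals stands nearer? Partner A has the HOMO of partner A at -7.3 eV at B3LYP-D3(BJ)/def2-SVP and the LUMO of partner A at 1.4 eV at B3LYP-D3(BJ)/def2-SVP. Partner B has the HOMO of partner B at -6.9 eV at B3LYP-D3(BJ)/def2-SVP and the LUMO of partner B at -0.7 eV at B3LYP-D3(BJ)/def2-SVP. The gap from the HOMO of partner B to the LUMO of partner A at B3LYP-D3(BJ)/def2-SVP, 8.4 eV, is larger than the gap from the HOMO of partner A to the LUMO of partner B at B3LYP-D3(BJ)/def2-SVP, 6.5 eV.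

For what comes next, the charges are IAO charges and the bond orders are of Wiberg's kind, in the IAO basis, at B3LYP-D3(BJ)/def2-SVP. And the charge? Partner A has given up 0.18 e of charge at the transition state, and partner B has taken up 0.18 e of charge at the transition state.

Compare the forming bonds: the bond order of H4-C3 at the transition state, 0.46, and that of H9-O6, 0.47, are about the same. Compare the breaking bonds: the bond order of H4-C4 at the transition state, 0.48, is larger than that of O9-H9, 0.40. Among the carbon-oxygen bonds you find C4-O9 with a bond order of 1.35 at the transition state and C3-O6 with a bond order of 1.30.

How far has each hydrogen's pair of bonds come? For H4, H4-C3 stands at 48% of its change in bond order, and H4-C4 stands at 50% of its change in bond order. For H9, H9-O6 stands at 53% of its change in bond order, and O9-H9 stands at 53% of its change in bond order. The four forming and breaking bonds have made 51% of their change in bond order on average.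

And the look of the transition state? The blind forecast that the transition state would be central holds: the transition state is central.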